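`CC[S:4]([CH2:7][CH3:5])=[N:1]S(=O)(=O)COC`

Here is a sulfur atom, S4, with two ethyl groups on it and a double bond to N1, and N1 bears a sulfonyl group that carries a methoxymethyl group: `CC[S:4]([CH2:7][CH3:5])=[N:1]S(=O)(=O)COC>>[CH2:5]=[CH2:7].CC[S:4][NH:1]S(=O)(=O)COC`. The step drawn here, read from left to right, is a syn elimination of a sulfilimine over five centres, the nitrogen taking the beta hydrogen, giving an alkene and a sulfenamide. Which ethyl group takes part? The labelled one: C7 is its methylene carbon, bonded to S4, and C5 is its methyl carbon, which holds H5, the beta hydrogen. What does the nitrogen have at the start? N1 bears the sulfonyl group and no hydrogen, and you see no formal charge on it as drawn. Now, which bonds change? H5-C5 breaks and H5-N1 forms. C7-S4 breaks, and C5-C7 rises to a double bond, which makes ethene. And what do the reacting atoms bear in the other product? N1 now bears the former H5 along with its sulfonyl group, and S4 bears one ethyl group and a single bond to N1. Harmonic frequencies, geometries and energies all come from B3LYP-D3(BJ)/def2-SVP, gas phase; both barriers are heights above the reactant at its lowest located minimum; throughout this class one molecule passes through the saddle point. A barrier with zero-point energy is the electronic barrier plus the change in the energy that vibrations retain at absolute zero. A correction of -3.9 kcal/mol leads from this step's barrier of 24.6 kcal/mol in electronic energy to 20.7 kcal/mol with zero-point energy. Counted over 95 of the class's steps, the correction has a median of -3.7 kcal/mol; the middle four fifths reach from -3.9 kcal/mol to -3.5 kcal/mol; the step told here lies at the lower end of that range. An estimate for a further step of the class: its electronic barrier with 3.7 kcal/mol taken off, give or take 0.2 kcal/mol; at least four counted steps in five bear that out. For this step the median correction gives 20.9 kcal/mol, the computed barrier 20.7 kcal/mol: a gap of 0.2 kcal/mol, inside the margin. B3LYP-D3(BJ)/def2-SVP puts this step's electronic barrier too low: on the same geometries ωB97M-V/def2-TZVP gives 35.5 kcal/mol.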